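What is the barrier of the step below in two kinds of calculation, and where does that barrier stand among the steps of its class?

In `CC[n:8]1[n:5][c:4](-c2ccc(OC)cc2)[o:1][c:3]1=O>>CC[N-:8][N+:5]#[C:4]c1ccc(OC)cc1.O=[C:3]=[O:1]`, an ethyl group sits on N8, a methoxyphenyl group sits on C4, and C3 carries a carbonyl oxygen outside the ring. As drawn, from left to right, this step is a loss of carbon dioxide from a 1,3,4-oxadiazol-2(3H)-one to a nitrile imine.

The reactant `CC[n:8]1[n:5][c:4](-c2ccc(OC)cc2)[o:1][c:3]1=O` is a five-membered ring that runs from O1 through C3, N8, N5 and C4 back to O1. It carries no formal charges. C3 stands between O1 and N8, and C4 stands between O1 and N5. N5 bears no substituent; its neighbours are N8 and C4. Two ring bonds break: C4-O1 and N8-C3. The ring opens at these two places, and the part made up of C3 and O1, with the carbonyl oxygen on C3, leaves as `O=[C:3]=[O:1]`. In that molecule C3-O1 rises to a double bond, and C3 bears two doubly bonded oxygens. The other product, `CC[N-:8][N+:5]#[C:4]c1ccc(OC)cc1`, is an open chain. C4-N5 is drawn in it as a triple bond, and C4 has the aryl group and N5 as its neighbours. N5 has a formal positive charge. N8, bonded to the ethyl group and N5 alone, has a formal negative charge.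

On geometries from B3LYP-D3(BJ)/def2-SVP throughout: electronic energies in the gas phase, with barriers from the reactant at its lowest located minimum. From B3LYP/def2-SVP to B3LYP-D3(BJ)/def2-SVP this step's barrier goes from 53.2 kcal/mol to 53.0 kcal/mol: by -0.2 kcal/mol. Its class, 92 steps computed alike, has a median of +0.1 kcal/mol for that change, with eight of ten from -0.2 kcal/mol to +0.2 kcal/mol: this step lies at the lower edge of that span. In the median the class hardly moves, by +0.1 kcal/mol: what matters is the allowance; the barrier at B3LYP-D3(BJ)/def2-SVP of a next step computed alike is estimated by its barrier at B3LYP/def2-SVP with the class's median added, give or take 0.3 kcal/mol: the sum lay that near in eight of ten or more of the steps counted. For this step the sum of 53.2 kcal/mol and the median is 53.3 kcal/mol; the barrier at B3LYP-D3(BJ)/def2-SVP is 53.0 kcal/mol, 0.3 kcal/mol away, within the allowance; without the median the distance is 0.2 kcal/mol; here the barrier at B3LYP/def2-SVP taken as it is lies nearer than the sum. This step is not among the 92 steps counted.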